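Look at what has to be made in `Cl[C:9]([CH:3]=[CH2:8])=[CH2:6].c1cc(C[CH:2]=[O:7])ccn1>>Cl[C:9]1=[CH:3][CH2:8][O:7][C@@H:2](Cc2ccncc2)[CH2:6]1`: the new bonds are C6-C2 and C8-O7. Is anything else touched? Yes: C2-O7 drops to a single bond, C6-C9 drops to a single bond and C3-C8 drops to a single bond, while C9-C3 rises to a double bond. Read the product and you can check this for yourself: C9, C3, C8, O7, C2 and C6 close a six-membered ring, chlorine stays on C9, and the side chain with the pyridine ring stays on C2. The step drawn here, read from left to right, is a hetero-Diels-Alder reaction of a diene with a heterodienophile.

What do you want to know next? How high the saddle point of this step lies, and how far that number differs from one level of theory to another. The saddle point and the minima on both sides were optimised at B3LYP-D3(BJ)/def2-SVP, in the gas phase. Every other level you meet here is a single point on those same geometries. So what does each level give for the barrier? Unless something else is named, an energy here is an electronic energy at B3LYP-D3(BJ)/def2-SVP in the gas phase and a barrier is counted from the separated molecules.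

You start from a barrier of 16.3 kcal/mol in electronic energy above the separated molecules at B3LYP-D3(BJ)/def2-SVP in the gas phase. Now take the pair of levels whose names lack the dispersion term. The calculation has a barrier of 25.5 kcal/mol in electronic energy above the separated molecules at B3LYP/6-31G(d)//B3LYP-D3(BJ)/def2-SVP in the gas phase. Its partner with the other basis set shows a barrier of 25.7 kcal/mol in electronic energy above the separated molecules at B3LYP/def2-SVP//B3LYP-D3(BJ)/def2-SVP in the gas phase. Keep the dispersion term, change the basis set, and you arrive at a barrier of 20.7 kcal/mol in electronic energy above the separated molecules at B3LYP-D3(BJ)/def2-TZVP//B3LYP-D3(BJ)/def2-SVP in the gas phase. Another functional on that same basis set brings a barrier of 24.0 kcal/mol in electronic energy above the separated molecules at ωB97X-D/def2-TZVP//B3LYP-D3(BJ)/def2-SVP in the gas phase.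

And the two ends of the step? You begin again with the geometry's own level, which shows a reaction energy of -29.9 kcal/mol in electronic energy between the separate, relaxed molecules of the two sides at B3LYP-D3(BJ)/def2-SVP in the gas phase. The pair that lacks the dispersion term has a reaction energy of -24.2 kcal/mol in electronic energy between the separate, relaxed molecules of the two sides at B3LYP/6-31G(d)//B3LYP-D3(BJ)/def2-SVP in the gas phase and a reaction energy of -23.8 kcal/mol in electronic energy between the separate, relaxed molecules of the two sides at B3LYP/def2-SVP//B3LYP-D3(BJ)/def2-SVP in the gas phase. The dispersion term with the other basis set comes out with a reaction energy of -22.9 kcal/mol in electronic energy between the separate, relaxed molecules of the two sides at B3LYP-D3(BJ)/def2-TZVP//B3LYP-D3(BJ)/def2-SVP in the gas phase. The remaining functional brings a reaction energy of -29.1 kcal/mol in electronic energy between the separate, relaxed molecules of the two sides at ωB97X-D/def2-TZVP//B3LYP-D3(BJ)/def2-SVP in the gas phase.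

How far does each barrier stand from the one you started with? From B3LYP-D3(BJ)/def2-SVP to B3LYP/6-31G(d)//B3LYP-D3(BJ)/def2-SVP the barrier, counted from the separated molecules, rises by 9.2 kcal/mol; both barriers are in electronic energy in the gas phase. From B3LYP-D3(BJ)/def2-SVP to B3LYP-D3(BJ)/def2-TZVP//B3LYP-D3(BJ)/def2-SVP the barrier, counted from the separated molecules, rises by 4.4 kcal/mol; both barriers are in electronic energy in the gas phase. From B3LYP-D3(BJ)/def2-SVP to ωB97X-D/def2-TZVP//B3LYP-D3(BJ)/def2-SVP the barrier, counted from the separated molecules, rises by 7.7 kcal/mol; both barriers are in electronic energy in the gas phase.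

What about the dispersion term on its own? At B3LYP-D3(BJ)/def2-SVP, in electronic energy, the D3(BJ) dispersion term lowers the barrier, counted from the separated molecules, by 9.4 kcal/mol.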